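Question: for the step `C1C[O:6][CH:4]([CH3:5])[O:2]1>>C1C[O:6][C-:4]=[O+:2]1.[CH4:5]`, what would a reader of the structures alone forecast for the barrier, the two bonds to H4 and the position of the transition state, and what does the calculation give?

The forecaster could see the drawn structures, the list of changing bonds and the setting of the calculation; it could see no number. The reactant `C1C[O:6][CH:4]([CH3:5])[O:2]1` is a five-membered ring in which C4 sits between O2 and O6 and carries H4 and the methyl carbon C5. On the product side stand `C1C[O:6][C-:4]=[O+:2]1` and `[CH4:5]`. Between the two pictures C4-H4 breaks, C5-C4 breaks and C5-H4 forms, and the three reacting atoms make a three-membered ring at the saddle point.

The forecaster reasoned that two ordinary single bonds are given up at C4 while only one new bond to hydrogen is made. It reasoned that the barrier should therefore lie above a costly product side. The forecaster thought that the lone pairs of the two ring oxygens would ease the cost by donating into the orbital left empty at C4. The forecaster pictured a methyl group almost detached, with H4 bridging between C4 and C5, and it expected this three-centre arrangement to keep the barrier very tall. Since the product side was thought to lie well above the reactant, the forecaster concluded that the transition state should look like the products. It expected C4-H4 to be stretched well beyond a normal bond, and it expected C5-H4 to be fairly short already. The transition state should then be late, in the forecaster's view.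

The data set of Grambow, Pattanaik and Green gives the saddle point and the energies at ωB97X-D3/def2-TZVP: electronic energies with zero-point energy in the gas phase, each side as the set optimised it, the molecules of a side together as one complex. Ours, at B3LYP-D3(BJ)/def2-SVP on the set's geometries, are the bond orders (Wiberg, IAO basis), the IAO charges and any energy named at that level. The set checked that the motion of the imaginary mode fits the bonds that change, and it reports no path followed down from the saddle point.

The geometry comes next. In the reactant the calculation gives C4-H4 measuring 1.10 Å in the reactant and C5-C4 measuring 1.50 Å. The saddle point shows 1.54 Å for C5-H4 and 1.14 Å for C4-H4 and 2.19 Å for C5-C4 at the transition state. On the product side the calculation gives C5-H4 measuring 1.09 Å in the products' complex. The bond orders describe the same picture at the saddle point: the calculation gives a C5-H4 bond order of 0.20 at the transition state, a C4-H4 bond order of 0.71 and a C5-C4 bond order of 0.59. On how far each has come: C5-C4 has made 41% of its change in bond order, and C4-H4 has made 22% of its change in bond order. For the new bond, C5-H4 has made 20% of its change in bond order. As an overall figure, on average the three forming and breaking bonds stand at 28% of their change in bond order. The two ring oxygens show a C4-O2 bond order of 1.12 and a C4-O6 bond order of 1.12. The methyl carbon carries a charge of -0.40 e on C5 in the reactant and a charge of -0.57 e on C5 at the transition state.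

Now the energies. The calculation gives a barrier of 81.3 kcal/mol above the reactant. For the step as a whole it gives a 32.5 kcal/mol reaction energy. For the way back it gives a reverse barrier of 48.8 kcal/mol above the products' complex.

The verdicts, item by item. On the height: the blind forecast of 82.0 kcal/mol for the barrier was 0.7 kcal/mol too high, which counts as a hit. On the forming bond: the blind forecast of 1.34 Å for C5-H4 at the transition state was 0.20 Å too short. On the breaking bond to hydrogen: the forecast of 1.48 Å for C4-H4 was 0.34 Å too long. On the position of the saddle point: the blind forecast that the transition state would be late does not hold: this is an early transition state.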